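Student: How high is the barrier when this amine hands two hydrogens to the carbodiimide, and which of the two new bonds is further along at the saddle point?

Here is the problem as set. The reaction is `CC[CH:6](C)[NH2:8].N=[C:2]=[NH:5]>>[H]/[N:8]=[C:6](\C)CC.[H]/N=[CH:2]\[NH2:5]`. How high is the barrier, and which of the two forming bonds has come further at the saddle point? Bond orders (Wiberg, IAO basis) and IAO charges are ours, at B3LYP-D3(BJ)/def2-SVP on the geometries of the RGD1 data set. The saddle point and the energies are that set's own: electronic energies at B3LYP-D3/TZVP in the gas phase, each side as the set optimised it, each molecule on its own. The set assigned the saddle point to this reaction with a trained classifier, and it reports no path followed from it at a DFT level.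

We begin with the drawn structures. In the reactant `CC[CH:6](C)[NH2:8]`, C6 carries H6 and N8 carries H8. In the products the former H6 sits on C2 and the former H8 on N5. So C2-H6 forms, N5-H8 forms, C6-H6 breaks and N8-H8 breaks. The reacting atoms form a ring of six atoms at the transition state.

What would one say from the structures alone? The forecaster reasoned that no charge has to develop completely when both hydrogens shift within one ring. It thought that the alkyl groups on C6 and the lone pair on N8 should help the hydride-like hydrogen to leave. The forecaster argued that breaking a carbon-hydrogen bond and pushing a hydrogen onto the cumulene carbon should nevertheless cost energy. For the geometry, the forecaster assumed that proton motion between two nitrogens is easy. The new bond to N5 was expected to be the shorter one, and the new bond to C2 was expected to be the longer one.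

Now the energies. The climb comes out as a 36.4 kcal/mol barrier above the separate reactants. On that height, the blind forecast of 32.0 kcal/mol for the barrier lies 4.4 kcal/mol under the calculated value. The two sides differ by a -1.6 kcal/mol reaction energy, and the way back has a reverse barrier of 37.9 kcal/mol above the separate products.

Next the geometry. The optimised saddle point has 1.23 Å for C2-H6 and 1.87 Å for N5-H8 and 1.50 Å for C6-H6 and 1.04 Å for N8-H8 at the transition state. The forecast of 1.45 Å for C2-H6 is 0.22 Å longer than the calculated value. For the bond to nitrogen, the forecast of 1.32 Å for N5-H8 is 0.55 Å shorter than the calculated value.

How far has each forming bond come? By the bond orders, C2-H6 has made 65% of its change in bond order, and N5-H8 has made 14% of its change in bond order.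

Answer: a barrier of 36.4 kcal/mol above the separate reactants at B3LYP-D3/TZVP; C2-H6 further along than N5-H8 at the transition state.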